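Question: which bonds are made and broken in `F[C:8](=[CH2:3])[CH:2]=[O:7].C1C[CH:9]=[CH:1]1>>F[C:8]1=[CH:2][O:7][C@@H:9]2CC[C@@H:1]2[CH2:3]1`, and how high is the barrier of this step?

The step drawn here, read from left to right, is a hetero-Diels-Alder reaction of a heterodiene with an alkene.

Two bonds have to be made, C3-C1 and O7-C9, and no bond has to break. The heterodiene is an aldehyde: its carbonyl carbon C2 bears one hydrogen and the oxygen O7, and is joined to C8, which bears the fluorine and is double-bonded to the methylene end C3. The alkene is cyclobutene, with its double bond C1-C9 in a four-membered ring. C3-C8, C2-O7 and C1-C9 each drop to a single bond, and C8-C2 rises to a double bond. The product has a new six-membered ring, fused along C1-C9 to the four-membered ring, with O7 as a ring oxygen between C2 and C9 and C3 as a methylene between C8 and C1.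

Measured from the separated molecules, the two barriers share one level, B3LYP-D3(BJ)/def2-SVP in the gas phase, which also gave geometries and harmonic frequencies; in this class two molecules meet at the saddle point. The zero-point energy is the vibrational energy left at absolute zero; the saddle point's share less the starting point's is added to the electronic barrier. In electronic energy the barrier is 14.5 kcal/mol, with zero-point energy 16.2 kcal/mol: this step's correction comes to +1.7 kcal/mol. In the 153 steps counted for this class the median correction is +1.7 kcal/mol, four in five from +1.4 kcal/mol to +2.0 kcal/mol; this step's correction lies inside that range. A margin of 0.3 kcal/mol around the electronic barrier plus 1.7 kcal/mol took in at least four in five of these steps: keep it for a further step. 14.5 kcal/mol plus 1.7 kcal/mol makes 16.2 kcal/mol; computed: 16.2 kcal/mol; the gap, 0.0 kcal/mol, lies inside the margin. This step's electronic barrier is better taken from ωB97M-V/def2-TZVP, which on the same geometries gives 21.6 kcal/mol.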